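Look at what sits on the reacting carbons. The isopropyl reaction as drawn is `O=c1o[cH:1][cH:3][cH:4][cH:2]1.CC(C)/[CH:8]=[CH:7]/C>>CC(C)[C@@H:8]1[C@H:2]2C(=O)O[C@H:1]([CH:3]=[CH:4]2)[C@H:7]1C`. The ring is a six-membered lactone: C1 is the ring carbon bonded to the ring oxygen, and C2 is the ring carbon bonded to the carbonyl carbon. C1 and C2 are the two ends of the ring's diene, with C3 and C4 between them. The alkene partner has C7 and C8 as its double bond, and C7 carries a methyl group. In the second reaction one thing changes: the isopropyl group on C8 gives way to a methylsulfonyl group, and the partner becomes `CS(=O)(=O)/[CH:8]=[CH:7]/C`. The changed group sits directly on a reacting atom: C8 is one end of the new bond C2-C8. The other new bond, C1-C7, forms at the carbon with the methyl group. In the product C4-C3 rises to a double bond, C2-C4 and C3-C1 drop to single bonds, and C8-C7 drops to a single bond.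

The forecaster reasoned that the isopropyl alkene had no acceptor group to pull down its empty orbital, and it expected a wide frontier orbital gap with the ring. The forecaster expected the methylsulfonyl group to lower the alkene's empty orbital strongly. It concluded that this electronic activation should outweigh any penalty from the size of the group and give the methylsulfonyl member the lower barrier. The forecaster also guessed a size for the gap between the two barriers.

The setting, unless another is named: electronic energy, ωB97M-V/def2-TZVP//B3LYP-D3(BJ)/def2-SVP, the gas phase; a barrier is measured from the separated molecules. The blind forecast that the methylsulfonyl member would have the lower barrier holds: the barrier in electronic energy above the separated molecules at ωB97M-V/def2-TZVP//B3LYP-D3(BJ)/def2-SVP in the gas phase for the isopropyl member, 22.3 kcal/mol, is higher than that for the methylsulfonyl member, 18.8 kcal/mol. On the size of the gap, the blind forecast of 5.0 kcal/mol for the gap by which the methylsulfonyl member would lie below the other, both barriers taken in electronic energy above the separated molecules at ωB97M-V/def2-TZVP//B3LYP-D3(BJ)/def2-SVP in the gas phase, came out 1.5 kcal/mol too large, which counts as a hit. Read from one member to the other, the barrier in electronic energy above the separated molecules at ωB97M-V/def2-TZVP//B3LYP-D3(BJ)/def2-SVP in the gas phase of the isopropyl member lies 3.5 kcal/mol above that of the methylsulfonyl member.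

Now to the transition states, and to the bond that reaches the changed carbon. C2-C8 at the transition state of the isopropyl member, 2.32 Å, is longer than that bond at the transition state of the methylsulfonyl member, 2.22 Å. Charges are IAO charges and bond orders are Wiberg bond orders in the IAO basis, at B3LYP-D3(BJ)/def2-SVP. Turning to the other new bond and its two carbons, the two members are about the same in the C1-C7 distance, the charge on C1 and the charge on C7, all at the transition state. Back at the changed carbon, the charge on C8 at the transition state of the isopropyl member, -0.10 e, is more positive than that at the transition state of the methylsulfonyl member, -0.38 e. Its new partner in the ring is C2, and the charge on C2 at the transition state of the methylsulfonyl member, -0.17 e, is more positive than that at the transition state of the isopropyl member, -0.20 e.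

How evenly do the two new bonds form in each member? In the isopropyl member, C2-C8 at the transition state of the isopropyl member, 2.32 Å, is longer than C1-C7, 2.13 Å, and the transition state of the isopropyl member is early. In the methylsulfonyl member, C2-C8 at the transition state of the methylsulfonyl member, 2.22 Å, is longer than C1-C7, 2.15 Å, and the transition state of the methylsulfonyl member is central. Where the step ends, the reaction energy in electronic energy between the separate, relaxed molecules of the two sides at ωB97M-V/def2-TZVP//B3LYP-D3(BJ)/def2-SVP in the gas phase for the methylsulfonyl member, -30.8 kcal/mol, and that for the isopropyl member, -30.5 kcal/mol, are about the same.

Does the C2-C8 distance go along with the barrier here?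

In this pair the lower barrier in electronic energy above the separated molecules at ωB97M-V/def2-TZVP//B3LYP-D3(BJ)/def2-SVP in the gas phase goes with the shorter C2-C8 distance at the transition state.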